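The forecaster pictured one cyclic movement of bonds on seeing `C[N+:9](C)([O-:5])[CH2:7]/[CH:3]=[CH:1]/c1cccc(F)c1>>C[N:9](C)[O:5][C@@H:1](c1cccc(F)c1)[CH:3]=[CH2:7]`. The step drawn here, read from left to right, is a [2,3]-Meisenheimer rearrangement of an allylic amine oxide.

What can you read off the drawing yourself? N9 carries two methyl groups and a formal positive charge, and O5, bonded to it, carries a formal negative charge. C7 joins the nitrogen to the carbon chain, and C1 at the far end holds the fluorophenyl ring. So you can see that C1-O5 forms, C7-N9 breaks, C3-C7 rises to a double bond and C1-C3 drops to a single bond.

How high should the climb be? The forecaster argued that the oxygen anion should be a good nucleophile. It reasoned that the geometry was preorganized, and it thought this would ease the climb. The forecaster reasoned that C1 would stabilize positive character drifting into the allyl fragment, with the aromatic ring beside it. And the meta fluorine? The forecaster assumed that it would withdraw a little and leave that help in place.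

What about the lengths of the two changing bonds? The forecaster judged that the positive nitrogen would leave C7-N9 weak and polarized from the outset. It expected that bond to be well along in breaking at the transition state. It also expected the breaking C7-N9 distance to be longer than the forming C1-O5 distance. And the look of the transition state? The forecaster concluded that both partial bonds would sit away from either minimum, and it judged that the transition state would be central, neither clearly early nor late.

Now you can turn to the calculation. Barriers are counted from the reactant at its lowest located minimum; unless something else is named they are given in electronic energy, in the gas phase, at ωB97M-V/def2-TZVP//B3LYP-D3(BJ)/def2-SVP. For this step the calculation gives a barrier in electronic energy above the reactant at its lowest located minimum at ωB97M-V/def2-TZVP//B3LYP-D3(BJ)/def2-SVP in the gas phase that comes to 20.4 kcal/mol. The blind forecast of 23.0 kcal/mol for the barrier in electronic energy above the reactant at its lowest located minimum at ωB97M-V/def2-TZVP//B3LYP-D3(BJ)/def2-SVP in the gas phase was 2.6 kcal/mol too high. For the step as a whole, the computed figure is a reaction energy of -11.4 kcal/mol in electronic energy between the separate, relaxed molecules of the two sides at ωB97M-V/def2-TZVP//B3LYP-D3(BJ)/def2-SVP in the gas phase.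

Next, the distances. The optimised structures have C7-N9 measuring 1.55 Å at the reactant end of the path and C7-N9 measuring 2.24 Å at the transition state. The forecast of 2.25 Å for C7-N9 was 0.01 Å too long, which counts as a hit. On the forming side, you meet C1-O5 measuring 1.42 Å at the product end of the path and C1-O5 measuring 2.20 Å at the transition state. The forecast of 2.05 Å for C1-O5 was 0.15 Å too short, which counts as a hit.

How far have the bonds come at the saddle point? Bond orders are Wiberg bond orders in the IAO basis and charges are IAO charges, at B3LYP-D3(BJ)/def2-SVP. You find C1-O5 with a bond order of 0.28 at the transition state and C7-N9 with a bond order of 0.30. The allyl bonds show C3-C7 with a bond order of 1.49 and C1-C3 with a bond order of 1.43. Compare the oxygen: O5 with a charge of -0.71 e at the reactant end of the path and O5 with a charge of -0.45 e at the transition state. For the nitrogen, the pair is N9 with a charge of 0.29 e at the reactant end of the path and N9 with a charge of 0.16 e at the transition state.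

Now put the bond orders on a common scale. C1-O5 has covered 28% of the way to its product bond order, while C7-N9 has covered 66% of the way to its product bond order. At the transition state, C7-N9 is further along than C1-O5. The two forming and breaking bonds have made 47% of their change in bond order on average at the transition state. The blind forecast that the transition state would be central holds: the saddle point is central.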